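The forecaster saw the two sides of the step, the bonds that change, the level and the medium; it saw no number of the calculation. This is the step it was handed: `C[C:3]1=[C:4](OC(F)(F)F)[CH2:2][C:6](=O)[O:5][CH2:9]1>>C[C:3]([C:4](OC(F)(F)F)=[CH2:2])=[CH2:9].O=[C:6]=[O:5]`.

The step drawn here, read from left to right, is a retro-hetero-Diels-Alder loss of carbon dioxide from a 3,6-dihydro-2-pyranone to a diene.

The ring has six atoms: C3, C4, C2, C6, O5 and C9. C3 carries a methyl group, C4 carries a trifluoromethoxy group, and a double bond joins the two. C6 is the carbonyl carbon of the ester group and is bonded to O5. On the right side of the arrow the ring is gone: C2-C6 breaks, C9-O5 breaks, C2-C4 rises to a double bond, C3-C9 rises to a double bond, and C4-C3 drops to a single bond. O5-C6 rises to a double bond in the departing carbon dioxide.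

What height should such a step have? The forecaster reasoned that the two ring bonds had to stretch before the new double bonds could pay back. It thought the oxygen on C4 could donate into the developing double bond to C2. That donation should ease the C2-C6 cleavage somewhat and leave the barrier somewhat below that of an unsubstituted parent.

How far should the two bonds stretch? The forecaster expected both to be extended with neither broken. It judged the carbon-oxygen bond the weaker ring bond and expected it to be stretched a little further than the carbon-carbon bond.

Where on the path should the saddle point lie? The forecaster reasoned that the step would run strongly downhill. It expected a central transition state roughly midway along the path.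

Now to the calculation. Unless something else is named, an energy here is a free energy (low modes after Grimme, 1 atm) at B3LYP-D3(BJ)/def2-SVP in the gas phase, and a barrier is counted from the minimum at the reactant end of the path. How do the two ends of the path compare? The calculation finds a reaction energy of -5.0 kcal/mol in free energy (low modes after Grimme, 1 atm) between the minima at the two ends of the path at B3LYP-D3(BJ)/def2-SVP in the gas phase.

How high is the climb? It comes out as a 36.8 kcal/mol barrier in free energy (low modes after Grimme, 1 atm) above the minimum at the reactant end of the path at B3LYP/6-31G(d)//B3LYP-D3(BJ)/def2-SVP in the gas phase. Beside it stands a 34.3 kcal/mol barrier in free energy (low modes after Grimme, 1 atm) above the minimum at the reactant end of the path at B3LYP-D3(BJ)/def2-TZVP//B3LYP-D3(BJ)/def2-SVP in the gas phase. A third figure is a 43.8 kcal/mol barrier in free energy (low modes after Grimme, 1 atm) above the minimum at the reactant end of the path at M06-2X/def2-TZVP//B3LYP-D3(BJ)/def2-SVP in the gas phase. The last figure to set beside these is a 37.2 kcal/mol barrier in free energy (low modes after Grimme, 1 atm) above the minimum at the reactant end of the path at B3LYP-D3(BJ)/def2-SVP in the gas phase. The blind forecast of 35.0 kcal/mol for the barrier in free energy (low modes after Grimme, 1 atm) above the minimum at the reactant end of the path at B3LYP-D3(BJ)/def2-SVP in the gas phase came out 2.2 kcal/mol too low.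

What happens to the two breaking bonds on the way up? The carbon-carbon bond of the ring starts from a C2-C6 distance of 1.52 Å at the reactant end of the path and reaches a C2-C6 distance of 1.74 Å at the transition state. The forecast of 2.15 Å for C2-C6 came out 0.41 Å too long. The carbon-oxygen bond of the ring starts from a C9-O5 distance of 1.42 Å at the reactant end of the path and reaches a C9-O5 distance of 2.19 Å at the transition state. The forecast of 2.20 Å for C9-O5 came out 0.01 Å too long, which counts as a hit.

The remaining question is the look of the saddle point. Charges are IAO charges and bond orders are Wiberg bond orders in the IAO basis. The two bonds that break show C2-C6 with a bond order of 0.65 at the transition state and C9-O5 with a bond order of 0.27. Around the ring stand C2-C4 with a bond order of 1.24, C3-C9 with a bond order of 1.50 and O5-C6 with a bond order of 1.50. Next comes C4-C3 with a bond order of 1.32. For the ring oxygen the calculation sets O5 with a charge of -0.32 e at the reactant end of the path beside O5 with a charge of -0.44 e at the transition state. For the methylene carbon bonded to it, the pair is C9 with a charge of -0.04 e at the reactant end of the path and C9 with a charge of -0.11 e at the transition state.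

How do the bonds share the change along the path? Along the path the bonds change in one stage, and at the transition state, C9-O5 is further along than C2-C6. C2-C6 has made 32% of its change in bond order at the transition state, while C9-O5 has made 71% of its change in bond order. On average the two breaking bonds stand at 52% of their change in bond order. The calculation also has a synchronicity of 0.63 at the transition state. The blind forecast that the transition state would be central holds: the saddle point is central.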